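A forecaster who saw only the structures had this to go on: `COC(=O)[c:4]1[n:3][n:2][n:1](-c2ccc(C#N)cc2)[n:7]1>>COC(=O)[C:4]#[N+:7][N-:1]c1ccc(C#N)cc1.[N:3]#[N:2]`. It also knew the bonds that change, the level and the medium, and it had no energy, no length and no bond order from the calculation. So what can honestly be read off the drawing? As drawn, from left to right, this step is a loss of dinitrogen from a 2,5-disubstituted tetrazole to a nitrile imine. The ring as drawn has five atoms. C4 carries the ester group, and N1 carries the aryl ring with its cyano group. Two ring bonds break, C4-N3 and N1-N2, and N2 and N3 leave as dinitrogen. N7 stays bonded to both C4 and N1, so an open chain remains with the ester group at one end and the aryl ring at the other.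

What could be reasoned from that alone? The forecaster reasoned that breaking up the tetrazole ring would be costly. It reasoned that the ester group and the aryl ring should stabilise the two ends of the product dipole, and that this would lower the cost slightly. The forecaster inferred a figure for the barrier from these two considerations. It pictured both breaking bonds as stretched at the transition state. It expected N1-N2 to be stretched slightly further than C4-N3 because the aryl-bearing nitrogen end should develop its charge more readily and the forming dinitrogen bond should already be fairly short. The forecaster assumed an endothermic step, and it reasoned that the transition state should sit toward the product side. It concluded that the geometry would stand closer to the fragments than to the ring and that the position would be late.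

Each of those claims needs its own test, and energy comes first. What follows is enthalpy at ωB97M-V/def2-TZVP on geometries from B3LYP-D3(BJ)/def2-SVP in the gas phase wherever nothing else is named, with each barrier counted from the minimum at the reactant end of the path. How much does the whole step cost? The calculation arrives at a reaction energy in enthalpy between the minima at the two ends of the path at ωB97M-V/def2-TZVP//B3LYP-D3(BJ)/def2-SVP in the gas phase that comes to 14.2 kcal/mol. And what of the climb itself? Here the path shows a barrier in enthalpy above the minimum at the reactant end of the path at ωB97M-V/def2-TZVP//B3LYP-D3(BJ)/def2-SVP in the gas phase that comes to 39.6 kcal/mol. The blind forecast of 38.0 kcal/mol for the barrier in enthalpy above the minimum at the reactant end of the path at ωB97M-V/def2-TZVP//B3LYP-D3(BJ)/def2-SVP in the gas phase lies 1.6 kcal/mol under the calculated value and counts as a hit.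

Now the geometry. A stretch means nothing until the starting point is known, so where does each breaking bond begin? The optimised tetrazole has C4-N3 at 1.36 Å at the reactant end of the path and N1-N2 at 1.34 Å. Next comes C4-N3 at 1.78 Å at the transition state. The forecast of 2.10 Å for C4-N3 is 0.32 Å longer than the calculated value. Its partner stands as N1-N2 at 2.38 Å. The forecast of 2.15 Å for N1-N2 is 0.23 Å shorter than the calculated value.

A distance is only one measure, though. What is happening to the bonding itself? By bond order is meant the Wiberg bond order in the IAO basis, by charge the IAO charge, at B3LYP-D3(BJ)/def2-SVP. The two breaking bonds come out as C4-N3 with a bond order of 0.50 at the transition state and N1-N2 with a bond order of 0.20. Beside them stand C4-N7 with a bond order of 1.81 and N2-N3 with a bond order of 2.65. Set against the full span of each breaking bond, C4-N3 stands at 63% of its change in bond order, and N1-N2 stands at 84% of its change in bond order.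

What about the electrons on the atoms involved? The calculation assigns 0.16 e on N1 at the reactant end of the path, and it assigns -0.18 e on N1 at the transition state. The pair for the departing nitrogen N3 is -0.17 e on N3 at the reactant end of the path and 0.02 e on N3 at the transition state.

Which bond moves first, and does anything stop on the way? Along the path N1-N2 changes before C4-N3. The path runs in two stages through a single transition state, with no minimum between them. How evenly do the two breaking bonds move? The measure for that is a synchronicity of 0.85 at the transition state. One question remains: where on the path does the saddle point stand as a whole? The two breaking bonds have made 73% of their change in bond order on average at the transition state. The blind forecast that the transition state would be late holds: this is a late transition state.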